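Question: for the thermal ring closure of `C=C/C=C(\C=C)C[Si](C)(C)C` to `C[Si](C)(C)CC1=CCCC=C1`, how high is the barrier, how long is the forming bond at the saddle point, and where on the path does the transition state lie?

On seeing the structures, the forecaster thought of an electrocyclic closure of a triene in which the two terminal methylene carbons join. The drawn reaction, `C[Si](C)(C)C/[C:8](=[CH:6]/[CH:4]=[CH2:7])[CH:2]=[CH2:5]>>C[Si](C)(C)C[C:8]1=[CH:2][CH2:5][CH2:7][CH:4]=[CH:6]1`, shows what has to happen. C7 and C5 are the two methylene ends of the chain, and C7-C5 forms. That closes a six-membered ring. Within the chain the double bonds shift by one position. C7-C4 drops to a single bond, and C4-C6 rises to a double bond. C6-C8 drops to a single bond, and C8-C2 rises to a double bond. C2-C5 drops to a single bond. The trimethylsilylmethyl group stands on C8 in the reactant and in the product alike, and none of its own bonds changes.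

The forecaster reasoned that the arrangement about the middle double bond already brings the two ends to the same side, so that no isomerisation would be needed beforehand. It reasoned that a group on an inner carbon would be a spectator to the bond formation. The forecaster judged the silylmethyl group to be a weak donor that would disturb the polyene slightly. The barrier was therefore expected to lie close to that of the unsubstituted triene. For the forming bond, the forecaster argued that the methylene ends would have to twist out of the chain while the pi system was still largely kept, so that the contact should still be long at the saddle point. The forecaster pictured a new bond distant from its final length and a product diene only partly developed, while the terminal carbons would already have rehybridised to a marked degree. The forecaster concluded from this that the transition state would be central.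

Now to the geometry. The optimised saddle point carries a single imaginary frequency of 573i cm-1, and it has C7-C5 measuring 2.26 Å at the transition state. For this distance, the forecast of 2.15 Å for C7-C5 is 0.11 Å shorter than the calculated value and counts as a hit. For reference, the closed ring shows C7-C5 measuring 1.53 Å at the product end of the path.

The next thing to ask is how far the electrons have moved at the saddle point. As a convention, bond orders are Wiberg bond orders in the IAO basis and charges are IAO charges, at B3LYP-D3(BJ)/def2-SVP. The new contact has a bond order of 0.42 for C7-C5 at the transition state, and C7-C5 has made 41% of its change in bond order. The three bonds that started out as drawn double bonds come next. Here the calculation finds a bond order of 1.47 for C7-C4, a bond order of 1.39 for C6-C8 and a bond order of 1.49 for C2-C5. The two inner bonds of the chain that remain show a bond order of 1.44 for C4-C6 and a bond order of 1.38 for C8-C2. The charges on the two joining carbons can be followed along the path. C7 carries -0.29 e on C7 at the reactant end of the path and -0.28 e on C7 at the transition state. C5 carries -0.28 e on C5 at the reactant end of the path and -0.27 e on C5 at the transition state. On the course of the closure, the path has a single stage. Regarding the position of the saddle point, the blind forecast that the transition state would be central holds: this is a central transition state.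

What remains is the energy. Throughout, the level is ωB97X-D/def2-TZVP//B3LYP-D3(BJ)/def2-SVP in the gas phase and the energies are given in free energy (harmonic, 1 M), unless something else is named; a barrier is counted from the minimum at the reactant end of the path. The ring closure comes with a reaction energy of -22.5 kcal/mol in free energy (harmonic, 1 M) between the minima at the two ends of the path at ωB97X-D/def2-TZVP//B3LYP-D3(BJ)/def2-SVP in the gas phase. The climb to the saddle point comes out as a barrier of 24.2 kcal/mol in free energy (harmonic, 1 M) above the minimum at the reactant end of the path at ωB97X-D/def2-TZVP//B3LYP-D3(BJ)/def2-SVP in the gas phase. The blind forecast of 30.0 kcal/mol for the barrier in free energy (harmonic, 1 M) above the minimum at the reactant end of the path at ωB97X-D/def2-TZVP//B3LYP-D3(BJ)/def2-SVP in the gas phase lies 5.8 kcal/mol over the calculated value.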